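What changes in this bridged lactone, and which bonds are involved?

Start with the groups on and next to the reacting atoms, as they are drawn in `COC(=O)[C:9]1=[CH:1][C@H:3]2C[C@@](C)([N+](=O)[O-])[C@@H:6]1[O:4][C:5]2=O>>COC(=O)[C:9]1=[CH:6][C@](C)([N+](=O)[O-])C[CH:3]=[CH:1]1.O=[C:5]=[O:4]`.

The step drawn here, read from left to right, is a retro-Diels-Alder loss of carbon dioxide from the bicyclic adduct of a 2-pyrone and an alkene.

The carbon skeleton of the reactant is a six-membered ring, and the lactone unit spans it as a two-atom bridge. C6, one bridgehead, carries the ring oxygen O4 and stands next to two substituted carbons: C9, which bears the methyl ester, and the quaternary carbon with the methyl and nitro groups. C3, the other bridgehead, carries the lactone carbonyl carbon C5 and a methylene group. C1 bears one hydrogen and is double-bonded to C9.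

The product side has two molecules. One is carbon dioxide, made up of C5, O4 and the carbonyl oxygen of the lactone. The other is a six-membered carbocycle with two double bonds, linked to each other through a single bond.

Two bonds break: C3-C5 and C6-O4. Within the departing unit, O4-C5 rises to a double bond beside the carbonyl double bond of C5. In the ring, C3-C1 rises to a double bond, C9-C6 rises to a double bond, and C1-C9 drops to a single bond. C3 and C6, drawn as stereocentres on the reactant side, are double-bond carbons on the product side, each with one hydrogen.

In this class one molecule becomes two; both reaction energies are differences between the separate, relaxed molecules of the two sides, product side less reactant side; geometries, harmonic frequencies and energies are all computed at B3LYP-D3(BJ)/def2-SVP in the gas phase. The correction of this step is -3.8 kcal/mol: its reaction energy is -3.6 kcal/mol in electronic energy and -7.4 kcal/mol with zero-point energy. The correction is a change in zero-point energy, the energy that every vibration keeps even at absolute zero: where one molecule splits, some of its vibrations turn into translation and rotation of the two parts, which takes from the product side's zero-point energy. Class aside, over 8,144 computed steps in which one molecule becomes two, none larger than 24 non-hydrogen atoms, the middle one of the corrections is -3.8 kcal/mol; four in five stay between -5.0 kcal/mol and -2.4 kcal/mol; for any such step of a class not counted here: take 3.8 kcal/mol off its electronic reaction energy; margin 1.4 kcal/mol. -3.6 kcal/mol is the median correction of 384 counted steps of this one class; four in five of them lie from -3.8 kcal/mol to -3.1 kcal/mol; this step lies at the lower end of that range. The class's rule gives a further step's reaction energy with zero-point energy as its electronic reaction energy less 3.6 kcal/mol, give or take 0.5 kcal/mol, that range's farthest reach from its median; a margin here is on the correction alone, not on the reaction energy's own accuracy. For this step the coarser estimate, -7.4 kcal/mol, meets the computed value to the tenth. With the class known, -3.6 kcal/mol less 3.6 kcal/mol comes to -7.2 kcal/mol, which leaves 0.2 kcal/mol to the computed -7.4 kcal/mol, inside the class's margin of 0.5 kcal/mol; the nearer estimate is the coarser one.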